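I start where the forecaster started. The forecaster pictured an allyl group passing from boron to a carbonyl carbon inside one cyclic array. It reasoned that the boat form of that array would put the two molecules eclipsed above one another. That eclipsing was expected to bring the methyl group and the chlorine closer to each other and to the ring, and the cost should go up for it.

Then the boron. The forecaster argued that the two methoxy groups feed electron density into the empty boron orbital, so that boron would be a reluctant acceptor. The chlorine was thought to pull density out of the allyl part, which should make the attacking carbon a poorer nucleophile and add to the cost. The forecaster judged the aldehyde small and reasonably electrophilic, which should keep the barrier from running away. From these weights it guessed a barrier for the boat path.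

On geometry, the forecaster reasoned that coordination to boron would lead the event. The oxygen-boron contact should therefore be close to made at the top. The old carbon-boron bond should be stretched yet still present. With one bond advanced and the others only partway, the forecaster concluded that the transition state would be central.

Now I go through it myself, structures in hand. Names come before anything else: partner A is `CO[B:4]([CH2:9]/[CH:6]=[CH:3]/Cl)OC`, which bears C3, B4, C6 and C9, and partner B is `C[CH:5]=[O:7]`, which bears C5 and O7. The whole step is `CO[B:4](OC)[CH2:9]/[CH:6]=[CH:3]/Cl.C[CH:5]=[O:7]>>CO[B:4](OC)[O:7][C@H:5](C)[C@H:3](Cl)[CH:6]=[CH2:9]`. I read the changes off the drawing. C3-C5 forms. B4-O7 forms. C9-B4 breaks. C3-C6 drops to a single bond. C6-C9 rises to a double bond. O7-C5 drops to a single bond. The six reacting atoms C3, C6, C9, B4, O7 and C5 close a ring at the transition state, and its shape is a boat.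

I take the boron-oxygen contact as my opening question. How close has O7 come? The optimised saddle point has a B4-O7 distance of 1.49 Å at the transition state. For that contact, the forecast of 1.68 Å for B4-O7 is 0.19 Å longer than the calculated value. I commit to that and move on.

Next, the bond that boron gives up. It starts from a C9-B4 distance of 1.59 Å at the reactant end of the path. At the top of the path I find a C9-B4 distance of 1.87 Å at the transition state. The forecast of 1.78 Å for C9-B4 is 0.09 Å shorter than the calculated value and counts as a hit.

The carbon-carbon contact completes the ring, with a C3-C5 distance of 2.31 Å.

Lengths alone do not tell me how much of each bond is there. I need bond orders, and a convention for them: charges are IAO charges and bond orders are Wiberg bond orders in the IAO basis, at B3LYP-D3(BJ)/def2-SVP. With that fixed, B4-O7 stands at 70% of its change in bond order at the transition state. Beside it, C9-B4 stands at 43% of its change in bond order, and C3-C5 stands at 31% of its change in bond order. One more figure covers all three: on average the three forming and breaking bonds stand at 48% of their change in bond order. Where on the path does the saddle point sit, then? On its position, the blind forecast that the transition state would be central holds: this is a central transition state.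

Only the energy is left. I fix the convention once: what follows is electronic energy at ωB97M-V/def2-TZVP on geometries from B3LYP-D3(BJ)/def2-SVP in the gas phase wherever nothing else is named, with each barrier counted from the complex of the two partners. How high is the boat? The climb comes out as a 19.0 kcal/mol barrier in electronic energy above the complex of the two partners at ωB97M-V/def2-TZVP//B3LYP-D3(BJ)/def2-SVP in the gas phase. As to the height, the blind forecast of 19.0 kcal/mol for the barrier in electronic energy above the complex of the two partners at ωB97M-V/def2-TZVP//B3LYP-D3(BJ)/def2-SVP in the gas phase is exactly the calculated value and counts as a hit.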